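Notes on one cycloaddition, structures ahead of numbers. In `C/[N+:4]([CH2-:3])=[CH:9]\C#N`, N4 carries a methyl group and the formal plus charge, C3 is a bare methylene end with the formal minus charge, and C9, held to N4 by the double bond, carries one hydrogen and the cyano group. That partner is an azomethine ylide, with C3 and C9 as its two carbon ends and N4 between them. In `C1CC1[CH:1]=[CH2:6]`, the vinyl group consists of C1, which carries one hydrogen and the cyclopropyl ring, and C6, a bare methylene end. So each partner brings one unsubstituted methylene end and one carbon with a group on it.

The product as drawn is `C[N:4]1[CH2:3][CH2:6][C@H:1](C2CC2)[C@@H:9]1C#N`, a five-membered ring of N4, C3, C6, C1 and C9. Walking round it: N4 keeps its methyl group, C3 and C6 are two methylene groups side by side, C1 holds the cyclopropyl ring, and C9 holds the cyano group. C9 is bonded to both N4 and C1, so the cyano and cyclopropyl groups stand on neighbouring ring carbons.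

That fixes the pairing. C9-C1 forms between the two substituted carbons, C3-C6 forms between the two methylene ends, and C1-C6 drops to a single bond. The formal charges on N4 and C3 are gone in the product, where N4 is a neutral ring nitrogen with three single bonds. The cyclopropyl ring and the cyano group stay as they are in the drawings, and C1 and C9 are drawn as stereocentres in the product. The step runs from the complex of the two partners through an endo transition state.

How high is the barrier of this step?

Each number in a solvent rests on single points at the gas-phase geometries, in electronic energy at B3LYP-D3(BJ)/def2-SVP, and is set against the gas phase; the barrier is counted from the complex of the two partners; up to 0.5 kcal/mol counts as about the same.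

The calculation finds a barrier of 7.7 kcal/mol in the gas phase.

For acetonitrile, the conductor-like model raises the barrier by 0.4 kcal/mol; SMD raises it by 0.4 kcal/mol: both count as about the same as in the gas phase.

For toluene, the conductor-like model raises the barrier by 0.2 kcal/mol; SMD raises it by 0.4 kcal/mol: both count as about the same as in the gas phase.

Between the two solvents in the conductor-like model the barrier differs by 0.2 kcal/mol, which counts as about the same.

The charges are IAO charges.

The labelled atoms are C1 and C6 of the vinyl group and C3, N4 and C9 of the ylide, and the bonds that change at them are C9-C1, C3-C6, C1-C6 and C3-N4.

At the transition state the labelled atoms bear 0.17 e less charge, signs aside, than at the reactant end of the path.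

In every 100 steps computed alike whose labelled atoms bear over 0.10 e less charge, signs aside, at the transition state, acetonitrile in the conductor-like model lowers the barrier in 31, raises it in 33 and leaves it about the same in 36: this step belongs to the 36 with about the same barrier; in SMD acetonitrile leaves this step's barrier about the same.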